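Which bonds have to be made and broken, named by their atom labels, in `CC(=O)[C:5]#[N+:7][O-:3].C[C:4]#[CH:9]>>CC(=O)[c:5]1[n:7][o:3][cH:9][c:4]1C`? The step drawn here, read from left to right, is a 1,3-dipolar cycloaddition of a nitrile oxide to an alkyne. The two new bonds are C5-C4, between the carbon bearing the acetyl group and the carbon bearing the methyl group, and O3-C9, between the oxygen and the carbon bearing hydrogen. The drawing breaks no link between two atoms outright: the triple bonds C5-N7 and C4-C9 are each drawn as a double bond in the product. The left side holds acetyl nitrile oxide, `CC(=O)[C:5]#[N+:7][O-:3]`, with the formal plus charge on N7 and the formal minus charge on O3, and propyne, `[CH:9]#[C:4]C`, with C9 as its terminal alkyne carbon. The right side holds one molecule, the isoxazole `CC(=O)[c:5]1[n:7][o:3][cH:9][c:4]1C`, a neutral five-membered ring of O3, N7, C5, C4 and C9. Only the level of the energy changes: the geometries are those of B3LYP-D3(BJ)/def2-SVP; by reaction energy is meant the difference between the separate, relaxed molecules of the two sides; all energies are electronic energies in the gas phase. At B3LYP-D3(BJ)/def2-SVP this step's reaction energy is -83.0 kcal/mol; at B3LYP-D3(BJ)/def2-TZVP it is -76.7 kcal/mol; that is a shift of +6.3 kcal/mol. Over 231 counted steps of this class, the shift has its median at +6.5 kcal/mol; +5.4 kcal/mol to +7.7 kcal/mol holds eight of ten; this step, one of those counted, lies inside that span. For a further step in this class, add 6.5 kcal/mol to its reaction energy at B3LYP-D3(BJ)/def2-SVP to estimate the one at B3LYP-D3(BJ)/def2-TZVP, with a margin of 1.2 kcal/mol, as far as that span reaches from the median; what the margin covers is the shift's spread among the counted steps, not the error of either level. Worked on this step, -83.0 kcal/mol plus 6.5 kcal/mol makes -76.5 kcal/mol, against -76.7 kcal/mol at B3LYP-D3(BJ)/def2-TZVP; the difference, 0.2 kcal/mol, is inside the margin.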